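A: Take the step as drawn, `CC(C)(C)[C:3](C)(C)[C:2](=O)[N-:4][Br:1]>>CC(C)(C)[C:3](C)(C)[N:4]=[C:2]=O.[Br-:1]`. C2 is a carbonyl carbon bonded to N4, the nitrogen with the formal negative charge, and N4 also carries Br1. Next to C2 stands C3, a quaternary carbon with two methyl groups and a tert-butyl group.

B: Does it have a name?

A: The step drawn here, read from left to right, is a Hofmann rearrangement of an N-haloamide anion to an isocyanate and a halide ion.

B: Then which bonds must change?

A: C3-N4 forms, while C3-C2 and N4-Br1 break. C2-N4 rises to a double bond. The tert-butyl group and both methyl groups stay on C3, and C2 keeps its oxygen.

B: That is a lot of bonding to reorganise. Is there an intermediate on the way, or a single passage?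

A: The path runs in one stage.

B: So what does the transition state look like?

A: The reactant has a C3-C2 distance of 1.58 Å at the reactant end of the path and an N4-Br1 distance of 1.96 Å. The optimised saddle point has lengths of 2.27 Å for C3-N4 and 1.86 Å for C3-C2 and 2.49 Å for N4-Br1 at the transition state, and the new bond ends with a C3-N4 distance of 1.46 Å at the product end of the path.

B: How far has each bond come?

A: Bond orders are Wiberg bond orders in the IAO basis and charges are IAO charges, at B3LYP-D3(BJ)/ma-def2-SVP (with p functions on hydrogen). C3-N4 stands at 19% of its change in bond order at the transition state, C3-C2 stands at 44% of its change in bond order, and N4-Br1 stands at 60% of its change in bond order. For the bond between C2 and N4, the saddle point carries a C2-N4 bond order of 1.80.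

B: Does C3 arrive at N4 only once the old bonds are going?

A: Along the path N4-Br1 changes before C3-N4, and along the path C3-C2 changes before C3-N4.

B: Where does the negative charge sit as the bromine departs?

A: Look at both ends of that bond. The reactant has Br1 with a charge of -0.12 e at the reactant end of the path and N4 with a charge of -0.56 e. The saddle point has Br1 with a charge of -0.66 e at the transition state and N4 with a charge of -0.37 e.

B: Where does that place the transition state between reactant and product?

A: The transition state is central, and the three forming and breaking bonds have made 41% of their change in bond order on average at the transition state.

B: Now the energies. How high is the climb?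

A: Unless something else is named, an energy here is an electronic energy at ωB97M-V/def2-TZVP on geometries from B3LYP-D3(BJ)/ma-def2-SVP (with p functions on hydrogen) in a conductor-like polarizable continuum model of water and a barrier is counted from the minimum at the reactant end of the path; the geometries were optimised in that medium too. The calculation gives a barrier of 18.2 kcal/mol in electronic energy above the minimum at the reactant end of the path at ωB97M-V/def2-TZVP//B3LYP-D3(BJ)/ma-def2-SVP (with p functions on hydrogen) in a conductor-like polarizable continuum model of water.

B: And where does the step end?

A: At the far end of the path stands a reaction energy of -47.3 kcal/mol in electronic energy between the minima at the two ends of the path at ωB97M-V/def2-TZVP//B3LYP-D3(BJ)/ma-def2-SVP (with p functions on hydrogen) in a conductor-like polarizable continuum model of water.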